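This case is best discussed by separating what the forecaster could see from what it could not. The structures, the bonds that change, the level of theory and the medium lay open to it, and it saw no number of the calculation. The reaction as drawn is `C(O)(CCC(=O)[C:6](=[CH2:1])NC(=O)CC(F)(F)F)=O.[CH2:4][N:3](C)C>>O=C(O)CCC(=O)[C:6](NC(CC(F)(F)F)=O)[CH2:1][CH2:4][N:3](C)C`. The change drawn is an addition of a carbon radical at the unsubstituted end of an alkene that bears a carbonyl group. In the substrate `C(CC(=O)O)C([C:6](=[CH2:1])NC(CC(F)(F)F)=O)=O`, C6 carries the amide nitrogen and the ketone carbonyl, and C1 is the methylene carbon. In the dimethylaminomethyl radical `[CH2:4][N:3](C)C`, the radical centre is C4, bonded to N3. The new bond is C1-C4, and the product `O=C(O)CCC(=O)[C:6]([CH2:1][CH2:4][N:3](C)C)NC(CC(F)(F)F)=O` has its radical centre on C6.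

The forecaster reasoned that the nitrogen lone pair would make the attacking radical strongly nucleophilic. It thought that the ketone on C6 would lower the acceptor orbital of the alkene. The forecaster expected the radical left on C6 to be flanked by a donor and an acceptor and delocalised over the carbonyl. It concluded that the step should be strongly exothermic and that polar charge transfer should stabilise the transition state. It expected an early transition state with a long C1-C4 bond.

For the barrier, the forecaster thought that the two partners would be held together by dispersion and possibly by contacts with the acid and amide groups. It argued that some of this binding would have to be reorganised, that the alkene carbon would begin to pyramidalise and that soft modes would stiffen. The forecaster reasoned that these free-energy costs would come on top of the intrinsic electronic barrier.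

Both geometries and energies were obtained with the neural network potential OrbMol v2. Values are gas-phase free energy (298 K and 1 atm, low modes after Grimme), counted from the two partners' complex.

For the new carbon-carbon bond, the transition state has C1-C4 of length 2.60 Å at the saddle point. The forecast of 2.38 Å for C1-C4 came out 0.22 Å too short. The optimised product has C1-C4 at 1.56 Å at the path's product end. The alkene bond of the substrate appears with C1-C6 at 1.33 Å at the path's reactant end, then C1-C6 measuring 1.35 Å in the transition state, then C1-C6 measuring 1.49 Å in the path's last minimum. The carbon-nitrogen bond of the radical appears in the same three structures with N3-C4 at 1.37 Å at the reactant end of the path, then N3-C4 measuring 1.36 Å at the transition state, then N3-C4 measuring 1.44 Å in the path's last minimum.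

The energies remain. For the step as a whole, the computation yields a reaction energy that comes to -21.9 kcal/mol between the two end minima. Between the reactant side and the transition state lies a barrier of 2.7 kcal/mol. The blind forecast of 6.5 kcal/mol for the barrier lay 3.8 kcal/mol too high. The start is one located arrangement of the partners, in one conformer, which need not be the lowest. The potential imitates ωB97M-V in def2-TZVPD.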